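`COC(=O)[C@@:9]12C=[C:5](C(=O)N(C)C)[C@@H:2]([N:8]=[N:7]1)[N:10]=[N:1]2`

A: As drawn, C9 carries the ester group and C2 a single hydrogen, while C5, next to C2, carries the dimethylamide group. Two azo bridges, N7 to N8 and N1 to N10, span C9 and C2. The step is `COC(=O)[C@@:9]12C=[C:5](C(=O)N(C)C)[C@@H:2]([N:8]=[N:7]1)[N:10]=[N:1]2>>COC(=O)[c:9]1c[c:5](C(=O)N(C)C)[cH:2][n:8][n:7]1.[N:10]#[N:1]`.

B: What must break?

A: C9-N1 and N10-C2 break, and N1 and N10 leave as dinitrogen. As drawn, from left to right, this step is a retro-Diels-Alder loss of dinitrogen from the bicyclic adduct of an azine and an alkyne.

B: What would one expect from the structures alone?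

A: The forecaster reasoned that adducts of this kind should be fragile and hard to detect. It argued that such fragility should mean a low barrier. It thought that the ester and dimethylamide groups should help by conjugating with the emerging ring. The forecaster expected a strongly negative reaction energy, since an aromatic ring and the dinitrogen triple bond would form.

B: Then fix the terms and give me the climb.

A: The level is ωB97M-V/def2-TZVP//B3LYP-D3(BJ)/def2-SVP in the gas phase and the energies are given in electronic energy, unless something else is named; a barrier is counted from the reactant at its lowest located minimum. For this saddle point, the calculation finds a barrier in electronic energy above the reactant at its lowest located minimum at ωB97M-V/def2-TZVP//B3LYP-D3(BJ)/def2-SVP in the gas phase that comes to 2.0 kcal/mol. The blind forecast of 14.0 kcal/mol for the barrier in electronic energy above the reactant at its lowest located minimum at ωB97M-V/def2-TZVP//B3LYP-D3(BJ)/def2-SVP in the gas phase was 12.0 kcal/mol too high.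

B: Take the kinds of energy in turn, starting with zero-point energy.

A: The step then has a barrier in electronic energy with zero-point energy above the reactant at its lowest located minimum at ωB97M-V/def2-TZVP//B3LYP-D3(BJ)/def2-SVP in the gas phase that comes to 1.4 kcal/mol.

B: What is the enthalpy of activation?

A: It is the heat taken up at constant pressure on the way from the reactant to the saddle point. Here the calculation places a barrier in enthalpy above the reactant at its lowest located minimum at ωB97M-V/def2-TZVP//B3LYP-D3(BJ)/def2-SVP in the gas phase that comes to 1.2 kcal/mol.

B: Free energy?

A: The step shows a barrier in free energy (harmonic, 1 atm) above the reactant at its lowest located minimum at ωB97M-V/def2-TZVP//B3LYP-D3(BJ)/def2-SVP in the gas phase that comes to 1.4 kcal/mol.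

B: And the low modes?

A: Their treatment gives a barrier in free energy (low modes after Grimme, 1 atm) above the reactant at its lowest located minimum at ωB97M-V/def2-TZVP//B3LYP-D3(BJ)/def2-SVP in the gas phase that comes to 1.4 kcal/mol.

B: The standard state?

A: The harmonic treatment has a barrier in free energy (harmonic, 1 M) above the reactant at its lowest located minimum at ωB97M-V/def2-TZVP//B3LYP-D3(BJ)/def2-SVP in the gas phase that comes to 1.4 kcal/mol. The treatment of the low modes has a barrier in free energy (low modes after Grimme, 1 M) above the reactant at its lowest located minimum at ωB97M-V/def2-TZVP//B3LYP-D3(BJ)/def2-SVP in the gas phase that comes to 1.4 kcal/mol.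

B: Same geometries, other levels?

A: With the saddle point and the minima on both sides kept as optimised at B3LYP-D3(BJ)/def2-SVP, the barrier in electronic energy above the reactant at its lowest located minimum in the gas phase comes to 1.1 kcal/mol at B3LYP-D3(BJ)/def2-SVP, 1.0 kcal/mol at B3LYP/6-31G(d), 1.6 kcal/mol at M06-2X/def2-TZVP, 2.0 kcal/mol at PBE0-D3(BJ)/def2-TZVP and 2.0 kcal/mol at ωB97M-V/def2-TZVP.

B: And the shifts against the geometry's own level?

A: To begin with, going from B3LYP-D3(BJ)/def2-SVP to B3LYP/6-31G(d)//B3LYP-D3(BJ)/def2-SVP, in electronic energy in the gas phase, moves the barrier, counted from the reactant at its lowest located minimum, by 0.1 kcal/mol, which counts as about the same. Next, going from B3LYP-D3(BJ)/def2-SVP to M06-2X/def2-TZVP//B3LYP-D3(BJ)/def2-SVP, in electronic energy in the gas phase, moves the barrier, counted from the reactant at its lowest located minimum, by 0.5 kcal/mol, which counts as about the same. Then, going from B3LYP-D3(BJ)/def2-SVP to PBE0-D3(BJ)/def2-TZVP//B3LYP-D3(BJ)/def2-SVP, in electronic energy in the gas phase, moves the barrier, counted from the reactant at its lowest located minimum, by 0.9 kcal/mol, which counts as about the same.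

B: Where does the step lead?

A: The path has a reaction energy of -64.5 kcal/mol in electronic energy between the minima at the two ends of the path at ωB97M-V/def2-TZVP//B3LYP-D3(BJ)/def2-SVP in the gas phase. The geometry's own level has a reaction energy of -63.2 kcal/mol in electronic energy between the minima at the two ends of the path at B3LYP-D3(BJ)/def2-SVP in the gas phase. The step has a reaction energy of -62.4 kcal/mol in electronic energy between the separate, relaxed molecules of the two sides at ωB97M-V/def2-TZVP//B3LYP-D3(BJ)/def2-SVP in the gas phase. The blind forecast of -72.0 kcal/mol for the reaction energy in electronic energy between the separate, relaxed molecules of the two sides at ωB97M-V/def2-TZVP//B3LYP-D3(BJ)/def2-SVP in the gas phase was 9.6 kcal/mol too low.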